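What could the forecaster see? It had the drawn reaction, `Cc1cccc(C)c1[C@H]1C[C@@H](C(=O)N2CCC[C@H]2C#N)[N@+:7]([CH2:8][CH:9]=[CH2:5])([O-:6])C1>>[C@H]1(CCCN1C([C@@H]1C[C@@H](C[N:7]1[O:6][CH2:5][CH:9]=[CH2:8])c1c(cccc1C)C)=O)C#N`, together with the bonds that change and the question asked. It had no number of the calculation, so it knew no energy and no distance.

This is a [2,3]-sigmatropic shift of an N-allyl amine oxide.

What can be read off the drawing alone? In the reactant N7 bears a positive formal charge and O6 a negative one, and N7 carries the allyl group through C8. In the product N7 is neutral, O6 stands between N7 and C5, and the double bond lies between C9 and C8. So C5-O6 forms and C8-N7 breaks, while C9-C8 becomes a double bond and C5-C9 falls to a single bond.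

What has to be known next is how high the barrier stands and how long C5-O6 and C8-N7 are at the transition state. The forecaster reasoned that losing the separated charges would release much energy. It judged that O6 would be a strong nucleophile and that N7 would be an excellent leaving group, so activation should come easily. The forecaster assumed that the gas phase would leave the oxide less stabilised and would lower the barrier further. It concluded that a clearly exothermic step should have an early transition state. The forecaster inferred that C5-O6 would remain long there. The forecaster pictured C8-N7 as a weak bond, and it reasoned that this bond should be noticeably stretched at the saddle point.

Each of these claims needs a number, and each number needs a stated origin. Energies come with a convention: gas-phase electronic energy is meant, counted from the minimum on the reactant side.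

OrbMol v2 (a neural network potential) gave energies and structures.

What is the energy balance between the two structures? The step has a -10.0 kcal/mol reaction energy between the two end minima.

How high is the climb? The calculation yields a barrier of 25.2 kcal/mol. The blind forecast of 15.0 kcal/mol for the barrier proved 10.2 kcal/mol too low. One initial conformer stands behind the barrier.

How far have the bonds changed at the saddle point? That question needs a yardstick: Wiberg bond orders are those of GFN2-xTB. The transition state shows a bond order of 0.41 for C5-O6 at the saddle and a bond order of 0.36 for C8-N7. Among the allyl carbons, the same structure has a bond order of 1.47 for C9-C8 and a bond order of 1.45 for C5-C9.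

And the distances themselves? On the oxygen side, the product has C5-O6 of length 1.43 Å at the path's product end, and the optimised transition state has C5-O6 at 1.98 Å at the transition state. The forecast of 2.10 Å for C5-O6 turned out 0.12 Å too long.

That leaves the nitrogen side, where the reactant has a C8-N7 distance of 1.51 Å at the path's start and the transition state has a C8-N7 length of 2.01 Å in the transition state. The forecast of 1.95 Å for C8-N7 was 0.06 Å too short. The potential approximates ωB97M-V with def2-TZVPD. To match DFT on steps of this kind, the energy of the saddle point was lowered by three tenths of a kcal/mol.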